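`CO[c:4]1[cH:2][cH:1][cH:5]c(=O)[o:7]1.FC(F)(F)[C:3]#[CH:8]>>CO[C@:4]12[CH:2]=[CH:1][C@H:5](C(=O)[O:7]1)[C:3](C(F)(F)F)=[CH:8]2`

`O=c1o[c:4](C(F)(F)F)[cH:2][cH:1][cH:5]1.FC(F)(F)[C:3]#[CH:8]>>O=C1O[C@:4]2(C(F)(F)F)[CH:2]=[CH:1][C@H:5]1[C:3](C(F)(F)F)=[CH:8]2`

One class holds both reactions shown: taken from left to right as drawn, either one is a Diels-Alder reaction of a 2-pyrone with an alkyne.

The single change between the two structures is the group on C4: the methoxy member carries a methoxy group there, the trifluoromethyl member a trifluoromethyl group. On the left-hand side of each reaction stand two molecules. One is a pyrone, a six-membered ring that contains the oxygen O7 and a lactone carbonyl; C4 is the ring carbon bonded to O7, and C5 is the ring carbon on the far side of the carbonyl carbon. The other, in both members, is a terminal alkyne: C8 bears hydrogen and C3 bears a trifluoromethyl group. On the right-hand side stands one molecule, a bridged bicyclic lactone, with C4 and C5 as its bridgeheads. It has two bonds that the left-hand side lacks, C5-C3 and C4-C8, and no bond is gone as drawn. The drawn order of other bonds changes: C3-C8 is a triple bond on the left and a double bond on the right, C1-C2 rises to a double bond, and C5-C1 and C2-C4 each drop to a single bond. The changed group stands directly on C4, an atom whose bonds change. On the left-hand side, the neighbours of C4 in the ring are O7 and C2; on the right-hand side, C4 is bonded to O7, C2 and C8 besides the changed group.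

What is compared throughout is the electronic reaction energy at B3LYP-D3(BJ)/def2-SVP; a difference of 1.0 kcal/mol or less is too close to call; above that, the lower reaction energy is the more negative or less positive one; structures are not part of the comparison: reactants and products are the gas-phase ones in both media; one definition serves both members: right-hand side less left-hand side, taken between the separate, relaxed molecules of the two sides. For the reaction energy in the gas phase the calculation returns -38.1 kcal/mol for the methoxy member and -45.1 kcal/mol for the trifluoromethyl member; the difference comes to 7.0 kcal/mol, and the lower value belongs to the trifluoromethyl member. The reaction energies in a conductor-like polarizable continuum model of toluene are -37.5 kcal/mol (the methoxy member) and -44.3 kcal/mol (the trifluoromethyl member); the two differ by 6.8 kcal/mol, with the trifluoromethyl member the lower. Subtracting the methoxy member's reaction energy from the trifluoromethyl member's gives the energy of a formal exchange: the trifluoromethyl member's reaction forwards, the methoxy member's backwards. From the gas phase to the conductor-like model of toluene, +0.6 kcal/mol is the shift of the methoxy member's reaction energy and +0.8 kcal/mol that of the trifluoromethyl member's: the difference goes from -7.0 kcal/mol to -6.8 kcal/mol, a change of 0.2 kcal/mol. In this class, where 533 pairs of 315 reactions are counted, 0.3 kcal/mol is the median size of a difference's change, 1.1 kcal/mol that of a reaction energy's shift; in eight pairs out of ten the change is 0.5 kcal/mol or less; ranking is possible in the gas phase for 414 pairs: in the conductor-like model of toluene the ranking comes out the same in 395, opposite in none, too close to call in 19; this pair was itself counted. Looking ahead to the next pair of this class, the difference in the gas phase serves as the estimate in the conductor-like model of toluene, to within 0.5 kcal/mol eight times out of ten; the lower member stays the lower in 395 of 414 pairs that can be ranked; single reaction energies are shifted at least twice as much, 1.1 kcal/mol against 0.3 kcal/mol in the median; whether the continuum model is right in itself, these counts do not say. For this pair the rule is off by 0.2 kcal/mol, a miss within the 0.5 kcal/mol that covers eight pairs in ten; and the trifluoromethyl member keeps the lower reaction energy from the gas phase to the conductor-like model of toluene.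

How often such an estimate holds was counted on some computed cases of the class; for further cases it may hold less often.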